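`[Pd+:4]([c:2]1c(cc(-c2c3c(n([C@H]4CCc5ccccc54)n2)ncnc3N)cc1[OH:6])F)(<-[OH:1][B-:3]([c:5]1sccc1)(O)[OH:7])<-[P:8](C(C)(C)C)(C(C)(C)C)C(C)(C)C`

The aryl ring on Pd4 through C2, with its fluorine, its hydroxyl carrying H6 and its aminopyrazolopyrimidine substituent, indanyl group and all, comes through the step untouched, and P8 stays on Pd4 throughout. Here is the step: `[Pd+:4]([c:2]1c(cc(-c2c3c(n([C@H]4CCc5ccccc54)n2)ncnc3N)cc1[OH:6])F)(<-[OH:1][B-:3]([c:5]1sccc1)(O)[OH:7])<-[P:8](C(C)(C)C)(C(C)(C)C)C(C)(C)C>>[Pd:4](<-[OH:1][B:3]([OH:7])O)([c:5]1sccc1)(<-[P:8](C(C)(C)C)(C(C)(C)C)C(C)(C)C)[c:2]1c(F)cc(-c2c3c(ncnc3n([C@@H]3c4c(CC3)cccc4)n2)N)cc1[OH:6]`. P8 belongs to tri-tert-butylphosphine. At the start Pd4 also holds C2 and O1, while B3 carries O1, O7, another hydroxyl and a thienyl ring. At the start C5 is bound to B3 and already reaches the fourth site on Pd4. As drawn, the step is a transmetalation from a bound boronate. C5 leaves B3 for Pd4. OrbMol v2 (a neural network potential) supplied both geometries and energies.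

The forecaster, working from the drawing alone, saw an electron-rich, bulky phosphine on palladium and a ring of Pd4, O1, B3 and C5 already assembled, and reasoned that only the carbon-boron bond had to stretch while C5 slid across. The forecaster judged the charged pair, a cationic metal and an anionic borate, to be poised for collapse in the gas phase to a neutral organopalladium species with loosely held boric acid. The thienyl group looked like a good migrating group to the forecaster, its ipso carbon being nucleophilic and able to carry the developing electron deficiency at the ring, and that pointed to a modest barrier. The forecaster thought pressure from the phosphine on the thienyl group, and the pull of C2 on the oxygen link opposite it, would weaken that link without hindering transfer. The forecaster took the step to be clearly downhill, with part of the gain given back by the product's pair of strong carbon donors side by side and its weakly held boric acid. For the saddle point the forecaster pictured an early-to-middle geometry, with the palladium-carbon distance still somewhat long of its final value and the carbon-boron bond partway stretched.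

Now the calculation, energies first. The scale is gas-phase electronic energy, from the starting form, where nothing else is named. The calculation places a saddle point 9.4 kcal/mol above the start in electronic energy. One starting conformer lies behind the barrier. For the barrier in electronic energy the guess stood at 9.0 kcal/mol, 0.4 kcal/mol too low. Adding thermal terms gives a free energy barrier of 8.0 kcal/mol at 298 K (low modes after Grimme). The end faces a return barrier of 15.1 kcal/mol in electronic energy. The second minimum sits 5.7 kcal/mol below the first in electronic energy. In free energy at 298 K the end lies at -7.2 kcal/mol against the start. The guess for end minus start in electronic energy, -12.0 kcal/mol, came out 6.3 kcal/mol too low. The potential was fitted to ωB97M-V with def2-TZVPD. At the end Pd4 holds C2, C5, P8 and O1, with B3 bearing only its hydroxyl oxygens. Next comes the geometry, starting with the pair of bonds that define the step. Pd4-C5 moves from 2.36 Å at the start to 2.10 Å at the saddle point and to 2.02 Å at the end. The guess for the forming bond at the saddle point, 2.22 Å, lay 0.12 Å too long. C5-B3 is 1.64 Å at the start and 2.03 Å at the saddle. The guess for the breaking bond at the transition state, 1.90 Å, proved 0.13 Å too short. Around Pd4, C5 faces P8 and O1 faces C2 at the saddle. The rest of the coordination sphere moves along with them. The angle C5-Pd4-O1 passes from 64° through 73° at the saddle point to 85°. Pd4-P8 goes from 2.35 Å through 2.41 Å in the transition structure to 2.49 Å. The boron fragment has its own story, told by its angles and its surviving link to the metal. The sum of the three oxygen-boron-oxygen angles at B3 goes from 331° at the start to 346° at the transition state and to 360° at the end. B3-O1 is 1.54 Å at the start, 1.47 Å at the saddle point and 1.40 Å at the end. A last pair to track links the aryl hydroxyl to the boron fragment. The contact H6···O7 is 1.9 Å at the start, 2.2 Å in the transition structure and 6.3 Å at the end. No further arrangement of the groups round palladium was computed.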